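The forecaster thought at once of a ring closure in which a four-carbon chain meets a double bond in a single event. The drawn structures show what has to happen. Partner A is `[CH2:2]=[CH:5]/[CH:9]=[CH:7]/OC(C)=O`, which bears C2, C5, C7 and C9, and partner B is `C/[CH:1]=[CH:8]/C#N`, which bears C1 and C8. C2-C1 forms and C7-C8 forms, and the product carries a six-membered ring with the acetoxy group on C7, the cyano group on C8 and the methyl group on C1.

The forecaster reasoned that the ester oxygen on C7 feeds electron density into the chain of partner A, and that the cyano group on C8 pulls density out of the double bond of partner B. It reasoned that the oxygen on C7 would put the weight of the reactive orbital of partner A at the remote end, C2. It reasoned likewise that the cyano group would put the weight of the accepting orbital of partner B on C1. From this the forecaster expected C2-C1 to be the tighter contact at the saddle point and C7-C8 the wider one. The methyl group on C1 was expected to get in the way of the tighter contact and to blunt the polarisation somewhat, so that C2-C1 should stop short of being very compact.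

For the height of the climb, the forecaster assumed a middling starting value for a plain chain meeting a double bond that carries a cyano group. The acetoxy group was expected to take something off that value, and the methyl group was expected to put something back on. The exo arrangement was expected to add a further amount. With both new contacts still long, the forecaster pictured reacting carbons that would keep their flat shape, and it concluded that the saddle point should lie early on the path.

Now to the optimised saddle point, where the reacting atoms form a ring of six atoms in the exo arrangement. The geometry has C2-C1 measuring 2.11 Å at the transition state. On that contact, the forecast of 2.12 Å for C2-C1 came out 0.01 Å too long, which counts as a hit. The other new contact is C7-C8 measuring 2.42 Å. The forecast of 2.48 Å for C7-C8 came out 0.06 Å too long, which counts as a hit.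

The next question is how much bonding these distances carry. A word on terms: by bond order is meant the Wiberg bond order in the IAO basis, by charge the IAO charge, at B3LYP-D3(BJ)/def2-SVP. By that count, C2-C1 has made 43% of its change in bond order at the transition state, and C7-C8 has made 28% of its change in bond order. In the calculation, on average the two forming bonds stand at 36% of their change in bond order. Regarding the position of the saddle point along the path, the blind forecast that the transition state would be early holds: the saddle point is early.

What remains is the energy, and the convention comes before the number: unless something else is named, an energy here is an electronic energy at ωB97M-V/def2-TZVP on geometries from B3LYP-D3(BJ)/def2-SVP in the gas phase, and a barrier is counted from the separated molecules. The cheap geometry method by itself yields a barrier in electronic energy above the separated molecules at B3LYP-D3(BJ)/def2-SVP in the gas phase that comes to 14.9 kcal/mol. The refined single point returns a barrier in electronic energy above the separated molecules at ωB97M-V/def2-TZVP//B3LYP-D3(BJ)/def2-SVP in the gas phase that comes to 21.2 kcal/mol. For this quantity, the blind forecast of 22.0 kcal/mol for the barrier in electronic energy above the separated molecules at ωB97M-V/def2-TZVP//B3LYP-D3(BJ)/def2-SVP in the gas phase came out 0.8 kcal/mol too high, which counts as a hit.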